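Which bonds must you make and break, label by label, in `C[C:8](=O)[CH:9](O)N[C:3](N)=[O:7]>>C[C:8](=O)[O:7][C:3]1(N)N[CH:9]1O`? What changes in this step is this: a carbon-carbon bond forms, a carbon-oxygen bond forms, a carbon-carbon bond breaks and a carbon-oxygen double bond becomes a single bond; the class of this step holds steps that start from one molecule, taken from two public data sets and computed anew, that share one pattern of such changes with it. In the steps of one class the same bonds change and the same ones share an atom; the members have at most 10 non-hydrogen atoms.

Put labels on those changes. You make C9-C3 and C8-O7, you break C9-C8, and C3-O7 drops to a single bond. What is the reactant? It is an open-chain urea: C3 carries O7 as its carbonyl oxygen, an amino group, and a nitrogen that is also bonded to C9. And what sits on C9? It bears a hydroxyl group, one hydrogen, that same nitrogen and C8. C8 is the carbonyl carbon of an acetyl group, with a methyl group and its own carbonyl oxygen. Where does that acetyl group end up? It passes from C9 to O7, while C3 and C9 become bonded. At the saddle point, the reacting atoms C3, O7, C8 and C9 form a ring of four atoms. What is new in the product? You now have a three-membered ring of C3, C9 and the nitrogen between them, an aziridine. C3 bears O7 and the amino group beside its two ring bonds, C9 keeps its hydroxyl group, and O7 is the ester oxygen joining C3 to C8.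

Gas phase, electronic energies, barriers from the minimum at the reactant end of the path; the geometries come from B3LYP-D3(BJ)/def2-SVP. This step's barrier reads 79.8 kcal/mol at M06-2X/def2-TZVP and 80.5 kcal/mol at ωB97M-V/def2-TZVP, a move by +0.7 kcal/mol. In its class, 119 steps computed alike, the same change comes to +0.6 kcal/mol in the median and to between -1.3 kcal/mol and +2.0 kcal/mol in eight of ten: this step lies inside that span. A median move of +0.6 kcal/mol is less than the scatter around it: the allowance counts for more than the median; the barrier at ωB97M-V/def2-TZVP of a next step computed alike is estimated by its barrier at M06-2X/def2-TZVP with the class's median added, give or take 1.9 kcal/mol: the sum lay that near in eight of ten or more of the steps counted. If nothing is added, this step's barrier at M06-2X/def2-TZVP is 0.7 kcal/mol off the one at ωB97M-V/def2-TZVP; adding the median gives 80.4 kcal/mol and leaves 0.1 kcal/mol: within the allowance. This step is itself among the 119 steps counted.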